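`FC(F)(F)c1cccc([CH2:9][OH:8])c1.C1CC1[CH:3]=[O:4]>>FC(F)(F)c1cccc([CH:9]=[O:8])c1.C1CC1[CH2:3][OH:4]`

`C1COC([CH2:9][OH:8])O1.C1CC1[CH:3]=[O:4]>>C1COC([CH:9]=[O:8])O1.C1CC1[CH2:3][OH:4]`

The two reactions drawn here belong to one class: read from left to right, each is an uncatalysed transfer of two hydrogens from an alcohol to a carbonyl group.

Same in both: the carbonyl partner, cyclopropanecarbaldehyde, `[O:4]=[CH:3]C1CC1`. It is a three-membered carbon ring carrying an aldehyde group. Its aldehyde carbon is C3 and its aldehyde oxygen is O4. Also the same: the reacting end of the other partner, a primary alcohol in each case. C9 carries O8 and two hydrogens, one of them H9, and O8 carries H8. Two bonds form, H9-C3 and H8-O4. Two bonds break, H9-C9 and O8-H8. H9 ends up on C3 and the former H8 on O4. As drawn, C3-O4 drops to a single bond and C9-O8 rises to a double bond.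

The one thing changed is the group on C9. It sits directly on a reacting atom, the carbon that gives up H9. In the 3-(trifluoromethyl)phenyl member, the alcohol is `[OH:8][CH2:9]c1cccc(C(F)(F)F)c1`: a benzene ring bonded to C9, with a trifluoromethyl group at the meta position of that ring. In the 1,3-dioxolan-2-yl member, the alcohol is `[OH:8][CH2:9]C1OCCO1`: C9 is bonded to the ring carbon between the two ring oxygens. That saturated ring has five atoms, two oxygens and three carbons.

Products: cyclopropylmethanol, `OCC1CC1`, in both, plus a new aldehyde from each alcohol, `O=Cc1cccc(C(F)(F)F)c1` for the 3-(trifluoromethyl)phenyl member and `O=CC1OCCO1` for the 1,3-dioxolan-2-yl member.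

The barriers are given in electronic energy, in the gas phase; two barriers that lie 1.0 kcal/mol or less apart count as too close to call; for either member a barrier is the height above the separated molecules; no structure is optimised anew for either level: the geometries are those of B3LYP-D3(BJ)/def2-SVP.

The 3-(trifluoromethyl)phenyl member comes to a barrier of 26.1 kcal/mol at B3LYP/def2-SVP, the 1,3-dioxolan-2-yl member to one of 28.7 kcal/mol, a gap of 2.6 kcal/mol with the 3-(trifluoromethyl)phenyl member as the lower.

The 3-(trifluoromethyl)phenyl member's barrier stands at 18.6 kcal/mol and the 1,3-dioxolan-2-yl member's at 23.1 kcal/mol at B3LYP-D3(BJ)/def2-SVP; between the two lies a gap of 4.5 kcal/mol, the 3-(trifluoromethyl)phenyl member being the lower.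

Between B3LYP/def2-SVP and B3LYP-D3(BJ)/def2-SVP the two barriers move by -7.5 kcal/mol (the 3-(trifluoromethyl)phenyl member) and -5.6 kcal/mol (the 1,3-dioxolan-2-yl member); the 1,3-dioxolan-2-yl member's barrier less the 3-(trifluoromethyl)phenyl member's makes a gap of +2.6 kcal/mol before the change and of +4.5 kcal/mol after, a move of 1.9 kcal/mol.

For the 271 pairs counted in this class, which 267 reactions make up, barriers move by 5.4 kcal/mol in the median, gaps by 0.6 kcal/mol, each taken without its sign; in eight of ten pairs the gap moves by 1.1 kcal/mol at most; the order that is called at B3LYP/def2-SVP, in 164 pairs, stands at B3LYP-D3(BJ)/def2-SVP in 131, is turned round in none and is too close to call in 33; the class's count takes in this pair too.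

If a further pair of this class is in question, take the gap at B3LYP/def2-SVP as the estimate of the gap at B3LYP-D3(BJ)/def2-SVP, usually to within 1.1 kcal/mol; the barriers themselves move at least twice as far: 5.4 kcal/mol in the median against 0.6 kcal/mol; what is counted is what the change of level does to a pair's gap, not the error of either level.

This pair's gap moves by 1.9 kcal/mol, beyond the allowance of 1.1 kcal/mol; the order of the two holds, with the 3-(trifluoromethyl)phenyl member the lower at B3LYP/def2-SVP as at B3LYP-D3(BJ)/def2-SVP.

How often such an estimate holds was counted on some computed cases of the class; for further cases it may hold less often.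

B3LYP-D3(BJ)/def2-SVP puts the barriers too low: on the same geometries ωB97M-V/def2-TZVP gives 27.8 kcal/mol for the 3-(trifluoromethyl)phenyl member and 31.8 kcal/mol for the 1,3-dioxolan-2-yl member.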